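In `c12c(c(cc(c1C(C(=C(O)C2=O)C)=O)C(C)C)O)[CH:4]=[O:10].C1CC[C@H]([N:11]1/[CH:9]=[CH:8]/C)[C:5](=O)[OH:6]>>c1c(O)c(c2C(=O)C(=C(C(c2c1C(C)C)=O)C)O)[C@@H:4]([C@@H:8](/[CH:9]=[N+:11]1\CCC[C@H]1[C:5]([O-:6])=O)C)[OH:10]` two bonds have to form, C4-C8 and O10-H6, and one has to break, H6-O6. The step is an addition of a proline enamine to an aldehyde. C4 is the aldehyde carbon of the substrate and O10 its oxygen. C8 is the enamine carbon that bears the methyl group, C9 is its neighbour on N11, and H6 is the acid hydrogen on O6 of the proline carboxyl group. Between the two sides of the drawing, C9-C8 drops to a single bond, N11-C9 becomes double and C4-O10 falls to a single bond. The two reactants are neutral as drawn; the product holds a formal positive charge on N11 and a formal negative charge on O6. How high does the barrier of this step stand? Does that height remain one number when the kind of energy changes, or when the count opens from a different zero?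

For the numbers that come next, barriers count from the separate molecules, as gas-phase electronic energy, unless said otherwise. The origin of both geometries and energies is OrbMol v2 (a neural network potential). The saddle point of this step has a barrier that comes to 4.3 kcal/mol in electronic energy above the isolated molecules. Free energy is the next kind of energy to place. The treatment of low modes after Grimme gives each vibration an entropy between that of a harmonic oscillator and that of a free rotor, closer to the rotor the softer the vibration, while zero-point energy and enthalpy stay harmonic. On the scale of free energy (low modes after Grimme, 298 K, 1 atm), the barrier from the isolated molecules lies 16.6 kcal/mol above its value in electronic energy. This step carries a barrier that comes to 20.9 kcal/mol in free energy above the separated molecules. The barrier belongs to one starting conformer.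

From where is the barrier counted? For two partners two zeros offer themselves: the separate molecules, and the minimum that the two form as a pair on the reactant side. From the complex of the two partners the electronic barrier is 10.5 kcal/mol higher than from the separate molecules. Counted so, the saddle point has a barrier that comes to 14.8 kcal/mol in electronic energy above the complex of the two partners. Its free-energy counterpart is a barrier that comes to 16.0 kcal/mol in free energy above the two partners' complex.

How does the product stand against the reactant side? The step has a reaction energy of -0.1 kcal/mol in electronic energy from one end of the path to the other (the zero here is the complex, not the separated molecules). The potential approximates ωB97M-V in def2-TZVPD. One shift fitted to DFT on steps of this kind lowered the energy of the saddle point by three tenths of a kcal/mol. Zero-point energy is missing from the electronic energies, and a hydrogen moves in this step.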